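Start at the reactant end, where every bond is still as drawn in the two starting materials. One is `CC(=O)[C:5]#[N+:8][N-:6]C`, a chain in which C5 carries the acetyl group and is triple-bonded to N8, which bears a formal plus charge; N8 in turn is joined to N6, which carries a methyl group and a formal minus charge. The other is `CN(C)C(=O)[C:2]#[CH:1]`, an alkyne with the dimethylamide group on C2 and a hydrogen on C1. What I want to make from them is `CC(=O)[c:5]1[n:8][n:6](C)[c:2](C(=O)N(C)C)[cH:1]1`.

The step drawn here, read from left to right, is a 1,3-dipolar cycloaddition of a nitrile imine to an alkyne.

Put the two sides next to each other and the job is plain. The product holds a five-membered ring with two neighbouring nitrogens. Reading round that ring gives C5, N8, N6, C2, C1 and back to C5. C5 and N6, the two ends of the chain, each pick up a new partner from the alkyne: C5-C1 forms and N6-C2 forms, so two new bonds close the ring. That puts the carbon with the hydrogen next to the carbon with the acetyl group, and the carbon with the dimethylamide group next to the nitrogen with the methyl group. C5-N8 and C1-C2, both triple bonds on the left, end up as ring bonds on the right.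

For the numbers from here on, here the level is B3LYP-D3(BJ)/def2-SVP in the gas phase, energies are told in electronic energy and a barrier is measured from the complex of the two partners, save where something else is named. Bond orders are Wiberg bond orders in the IAO basis.

The atoms to watch are C5 and C1 on one side, N6 and C2 on the other. 1% of the way along the stretch of the path in which the bonds change, the electronic energy at B3LYP-D3(BJ)/def2-SVP in the gas phase lies 8.9 kcal/mol above the complex of the two partners; C5-C1 measures 2.49 Å (bond order 0.09), N6-C2 measures 2.74 Å (0.05).

Where does the transition state lie? 15% of the stretch of the path in which the bonds change lies before the transition state. The climb to that saddle point comes out as a 10.3 kcal/mol barrier at B3LYP-D3(BJ)/def2-SVP in the gas phase, in electronic energy, above the complex of the two partners. Beside it stands a 12.7 kcal/mol barrier at ωB97M-V/def2-TZVP//B3LYP-D3(BJ)/def2-SVP in the gas phase, in electronic energy, above the complex of the two partners.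

How far have the forming bonds come there? Early or late is judged here by the bond orders: on average the two forming bonds have come 13% of their way at the transition state (early under 40%, late over 60%), which makes it early; the place on the way, in per cent of the stretch, is a second measure.

Do C5-C1 and N6-C2 change together or one after the other? Along the path C5-C1 changes before N6-C2. C5-C1 reaches half of its change at 36% of the stretch of the path in which the bonds change, and N6-C2 reaches half of its change at 64% of that stretch. The path runs in one stage.

Back to C5-C1 and N6-C2. 98% of the way along the stretch of the path in which the bonds change, the electronic energy at B3LYP-D3(BJ)/def2-SVP in the gas phase lies 81.7 kcal/mol below the complex of the two partners; C5-C1 measures 1.44 Å (bond order 1.23), N6-C2 measures 1.48 Å (1.13). The path goes on beyond the point at 98% of that stretch: the energy there is still 22.3 kcal/mol above the minimum at the product end of the path. The step comes with a -104.0 kcal/mol reaction energy at B3LYP-D3(BJ)/def2-SVP in the gas phase, in electronic energy, between the minima at the two ends of the path.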